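`CO[CH2:7]/[CH:6]=[CH:2]\[CH:4]=[CH2:8]`

Both members carry the same chain of five carbons, C7, C6, C2, C4 and C8, and the same travelling hydrogen, H7. In the methoxy member the reaction is `CO[CH2:7]/[CH:6]=[CH:2]\[CH:4]=[CH2:8]>>CO/[CH:7]=[CH:6]/[CH:2]=[CH:4]\[CH3:8]`, in the trifluoromethyl member `FC(F)(F)[CH2:7]/[CH:6]=[CH:2]\[CH:4]=[CH2:8]>>FC(F)(F)/[CH:7]=[CH:6]/[CH:2]=[CH:4]\[CH3:8]`. H7-C7 breaks and H7-C8 forms. As drawn, C7-C6 rises to a double bond and C6-C2 drops to a single bond. Likewise C2-C4 rises to a double bond and C4-C8 drops to a single bond.

Where does the one change sit? The varied group stands on C7, the very carbon that gives up H7. C7 is saturated in the reactant and an alkene carbon in the product. C8, the carbon that receives H7, is a bare methylene end in both members.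

What would one expect from the structures alone? The forecaster reasoned that C7 would already have much of its alkene character at the transition state. It reasoned that a group which suits an alkene carbon should therefore help. The forecaster pictured the methoxy oxygen pushing its lone pair into the developing conjugated chain, and it thought that the same lone pair would weaken H7-C7 in the reactant. The trifluoromethyl group was expected to tighten H7-C7 and to sit poorly on an alkene carbon. The forecaster thought that the effect would pass through the changing geometry at C7 and that charge would count for little. It expected the methoxy member to have the lower barrier.

For what follows, energies are given in electronic energy at ωB97M-V/def2-TZVP//B3LYP-D3(BJ)/def2-SVP in the gas phase, unless something else is named, and a barrier is counted from the reactant at its lowest located minimum. On the question of which member: the blind forecast that the methoxy member would have the lower barrier holds: the barrier in electronic energy above the reactant at its lowest located minimum at ωB97M-V/def2-TZVP//B3LYP-D3(BJ)/def2-SVP in the gas phase for the trifluoromethyl member, 39.1 kcal/mol, is higher than that for the methoxy member, 35.6 kcal/mol. From one member to the other, the barrier in electronic energy above the reactant at its lowest located minimum at ωB97M-V/def2-TZVP//B3LYP-D3(BJ)/def2-SVP in the gas phase of the trifluoromethyl member lies 3.5 kcal/mol above that of the methoxy member. The blind forecast of 2.5 kcal/mol for the gap by which the methoxy member would lie below the other, both barriers taken in electronic energy above the reactant at its lowest located minimum at ωB97M-V/def2-TZVP//B3LYP-D3(BJ)/def2-SVP in the gas phase, came out 1.0 kcal/mol too small, which counts as a hit.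

How far has the hydrogen travelled at each transition state? Here by bond order is meant the Wiberg bond order in the IAO basis, by charge the IAO charge, at B3LYP-D3(BJ)/def2-SVP. In the optimised structures, H7-C7 and H7-C8 are about equally far along at the transition state of the methoxy member, and at the transition state of the trifluoromethyl member, H7-C7 and H7-C8 are about equally far along. As for the place on the path, the transition state is central in both members. Set side by side, the two members are about the same in the share of its change in bond order that H7-C8 has made, the share of its change in bond order that H7-C7 has made and the charge on C8, all at the transition state.

What charge sits on the carbon that bears the group? According to the calculation, the charge on C7 at the transition state of the methoxy member, 0.01 e, is more positive than that at the transition state of the trifluoromethyl member, -0.26 e. On the moving hydrogen itself, the charge on H7 at the transition state of the methoxy member, 0.12 e, is more negative than that at the transition state of the trifluoromethyl member, 0.15 e.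

Where does the step end? Between the two sides, the reaction energy in electronic energy between the separate, relaxed molecules of the two sides at ωB97M-V/def2-TZVP//B3LYP-D3(BJ)/def2-SVP in the gas phase for the methoxy member, -7.8 kcal/mol, is lower than that for the trifluoromethyl member, -0.3 kcal/mol.

And the barriers at the level of the geometries? There the barrier in electronic energy above the reactant at its lowest located minimum at B3LYP-D3(BJ)/def2-SVP in the gas phase for the methoxy member, 31.2 kcal/mol, is lower than that for the trifluoromethyl member, 35.4 kcal/mol.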